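`[N-:3]=[N+:4]=[O:5].Clc1ccc([C:9]#[CH:6])cc1`

Exam question: how high is the barrier of this step, and how far does that number move with the level of theory?

On the alkyne, C9 carries the para-chlorophenyl ring and C6 carries a hydrogen. In nitrous oxide, N3 and O5 are the two end atoms, with N4 between them. The reaction as drawn is `[N-:3]=[N+:4]=[O:5].Clc1ccc([C:9]#[CH:6])cc1>>Clc1ccc(-[c:9]2[n:3][n:4][o:5][cH:6]2)cc1`. The new bonds are O5-C6 and N3-C9, and the product holds a five-membered ring of C9, N3, N4, O5 and C6. The step drawn here, read from left to right, is a 1,3-dipolar cycloaddition of nitrous oxide to an alkyne.

The forecaster reasoned that nitrous oxide would be a poor dipole. It thought the molecule very stable and weakly polarizable, with frontier orbitals low in energy and poorly matched to an ordinary alkyne. The forecaster expected distortion of the linear dipole and of the alkyne toward the bent ring to be the main cost. The aryl group on C9 should help a little by polarizing the triple bond, and the remote para chlorine should barely move the barrier.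

For the energy of the whole step, the forecaster reasoned that two new bonds to carbon would be paid for with the alkyne pi bond and much of the nitrogen-oxygen multiple bonding. It argued that the weak nitrogen-oxygen bond of the product and the lost linear conjugation of nitrous oxide would cost a fair amount. Conjugation of the new ring with the aryl group should add a small gain. The forecaster expected a clearly but not strongly exothermic step.

Now the calculation. Here the level is ωB97M-V/def2-TZVP//B3LYP-D3(BJ)/def2-SVP in the gas phase, energies are told in electronic energy and a barrier is measured from the separated molecules, save where something else is named. The saddle point stands at a 30.0 kcal/mol barrier in electronic energy above the separated molecules at ωB97M-V/def2-TZVP//B3LYP-D3(BJ)/def2-SVP in the gas phase. The blind forecast of 27.0 kcal/mol for the barrier in electronic energy above the separated molecules at ωB97M-V/def2-TZVP//B3LYP-D3(BJ)/def2-SVP in the gas phase came out 3.0 kcal/mol too low.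

The same saddle point can be viewed through other levels. On the geometries optimised at B3LYP-D3(BJ)/def2-SVP, the saddle point's and those of the minima on both sides, the barrier in electronic energy above the separated molecules in the gas phase comes to 24.5 kcal/mol at B3LYP-D3(BJ)/def2-SVP, 27.1 kcal/mol at B3LYP/6-31G(d), 28.2 kcal/mol at M06-2X/6-31G(d), 33.2 kcal/mol at M06-2X/def2-TZVP and 30.0 kcal/mol at ωB97M-V/def2-TZVP. Each of these can be set against the level of the geometries. In turn, set against B3LYP-D3(BJ)/def2-SVP, B3LYP/6-31G(d)//B3LYP-D3(BJ)/def2-SVP raises the barrier, counted from the separated molecules, by 2.6 kcal/mol; both barriers are in electronic energy in the gas phase. Next, set against B3LYP-D3(BJ)/def2-SVP, M06-2X/6-31G(d)//B3LYP-D3(BJ)/def2-SVP raises the barrier, counted from the separated molecules, by 3.7 kcal/mol; both barriers are in electronic energy in the gas phase. Finally, set against B3LYP-D3(BJ)/def2-SVP, M06-2X/def2-TZVP//B3LYP-D3(BJ)/def2-SVP raises the barrier, counted from the separated molecules, by 8.7 kcal/mol; both barriers are in electronic energy in the gas phase.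

There remains where the step leads. The path ends at a reaction energy of -42.2 kcal/mol in electronic energy between the minima at the two ends of the path at ωB97M-V/def2-TZVP//B3LYP-D3(BJ)/def2-SVP in the gas phase. The geometries' own level gives a reaction energy of -40.5 kcal/mol in electronic energy between the minima at the two ends of the path at B3LYP-D3(BJ)/def2-SVP in the gas phase. The separate molecules show a reaction energy of -44.8 kcal/mol in electronic energy between the separate, relaxed molecules of the two sides at ωB97M-V/def2-TZVP//B3LYP-D3(BJ)/def2-SVP in the gas phase. As for the energy of the whole step, the blind forecast of -28.0 kcal/mol for the reaction energy in electronic energy between the separate, relaxed molecules of the two sides at ωB97M-V/def2-TZVP//B3LYP-D3(BJ)/def2-SVP in the gas phase came out 16.8 kcal/mol too high.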